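`COC(=O)C[N+:6](=[CH2:7])[O-:8].COCC[C:3]#[CH:9]`

Student: In this reaction, where does the transition state lie on the path, and how high is it?

Tutor: Let us begin with the ring of atoms in which the bonds change. The reacting atoms form a ring of five atoms: C3, C9, O8, N6 and C7. Here is the whole reaction as drawn, with those labels on the atoms: `COC(=O)C[N+:6](=[CH2:7])[O-:8].COCC[C:3]#[CH:9]>>COCC[C:3]1=[CH:9][O:8][N:6](CC(=O)OC)[CH2:7]1`.

Take the left partner, `COC(=O)C[N+:6](=[CH2:7])[O-:8]`. N6 carries the formal positive charge and is joined by a double bond to C7, a methylene end. N6 also holds O8, which carries the formal negative charge, by a single bond. The third substituent on N6 is a methylene linked to the ester group, and it stands outside the ring. The right partner, `COCC[C:3]#[CH:9]`, has its triple bond between C3 and C9. C9 is the terminal carbon with its one hydrogen, and C3 carries the two-carbon chain that ends in the methoxy group.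

As drawn, from left to right, this step is a 1,3-dipolar cycloaddition of a nitrone to an alkyne.

Now compare the right-hand side, `COCC[C:3]1=[CH:9][O:8][N:6](CC(=O)OC)[CH2:7]1`. Two bonds form: C7-C3 and O8-C9. C7-N6 drops to a single bond. C3-C9 is drawn triple in the alkyne and double in the ring. Both formal charges are gone on this side, with N6 and O8 neutral as drawn. That is everything the drawing tells us.

We need two conventions to follow the path. By bond order is meant the Wiberg bond order in the IAO basis. Also, the level is B3LYP-D3(BJ)/def2-SVP in the gas phase, the energies are given in electronic energy and a barrier is counted from the complex of the two partners, unless something else is named.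

Where on the path does the transition state lie? 41% of the stretch of the path in which the bonds change lies before the transition state. How far have the bond changes come at the transition state? Judged by how far the bond changes have come at the transition state, 31% on average (under 40% early, over 60% late), the transition state is early; the per cent of the stretch says where it lies on the way, which is another measure. The path runs in one stage.

Now turn to C7 and C3, and to O8 and C9, the two pairs of atoms that end up bonded. 41% of the way along the stretch of the path in which the bonds change, the electronic energy at B3LYP-D3(BJ)/def2-SVP in the gas phase lies 14.4 kcal/mol above the complex of the two partners; C7-C3 measures 2.19 Å (bond order 0.34), O8-C9 measures 2.14 Å (0.31).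

How high is the climb? The calculation finds a barrier of 14.4 kcal/mol at B3LYP-D3(BJ)/def2-SVP in the gas phase, in electronic energy, above the complex of the two partners. Beside it stands a barrier of 17.7 kcal/mol at ωB97M-V/def2-TZVP//B3LYP-D3(BJ)/def2-SVP in the gas phase, in electronic energy, above the complex of the two partners.

Now move on along the path, and look once more at the same atoms, C7, C3, O8 and C9. 99% of the way along the stretch of the path in which the bonds change, the electronic energy at B3LYP-D3(BJ)/def2-SVP in the gas phase lies 33.1 kcal/mol below the complex of the two partners; C7-C3 measures 1.56 Å (bond order 0.96), O8-C9 measures 1.47 Å (0.97).

At 99% of that stretch the path is not yet at its end: the energy there lies 10.7 kcal/mol above the minimum at the product end of the path. Overall the step has a -43.8 kcal/mol reaction energy at B3LYP-D3(BJ)/def2-SVP in the gas phase, in electronic energy, between the minima at the two ends of the path.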